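Can you take me through this step, atom by atom, from the groups on its reacting atoms to the ring it ends in?

Gladly. Begin with the groups on the reacting atoms in the step as drawn: `CC[C:2]#[N+:1][CH2-:4].CC[C:5](C(F)F)=[O:3]>>CC[C:2]1=[N:1][CH2:4][O:3][C@:5]1(CC)C(F)F`. The step drawn here, read from left to right, is a 1,3-dipolar cycloaddition of a nitrile ylide to a carbonyl group.

The ylide, `CC[C:2]#[N+:1][CH2-:4]`, is a chain of three reacting atoms. C4 is a methylene end with two hydrogens and the formal negative charge. N1 carries the formal positive charge and a triple bond to C2. An ethyl group stands on C2. The partner, `CC[C:5](C(F)F)=[O:3]`, is a ketone: C5 is its carbonyl carbon, double-bonded to O3. C5 bears an ethyl group and a difluoromethyl group, whose carbon holds two fluorines.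

The product, `CC[C:2]1=[N:1][CH2:4][O:3][C@:5]1(CC)C(F)F`, is a single molecule. Two bonds are new in it: C2-C5 forms between the carbon end of the ylide and the carbonyl carbon, and C4-O3 forms between the methylene end and the carbonyl oxygen. The carbonyl double bond is lost: C5-O3 drops to a single bond. The triple bond of the ylide stands as a carbon-nitrogen double bond in the product, and both formal charges are gone. The new bonds close a ring of five atoms, one of them nitrogen and one oxygen. C5 is drawn there as a stereocentre with a defined configuration.

Energies, geometries and harmonic frequencies alike come from B3LYP-D3(BJ)/def2-SVP, gas phase; both reaction energies are differences between the separate, relaxed molecules of the two sides, product side less reactant side; throughout this class two molecules become one. The correction of this step is +5.6 kcal/mol: its reaction energy is -59.4 kcal/mol in electronic energy and -53.8 kcal/mol with zero-point energy. Every vibration keeps some energy even at absolute zero, its zero-point energy; two molecules end as one, so free motion has turned into further vibrations, and the product side holds more zero-point energy. For the 22,029 computed steps of whatever class in which two molecules become one, the largest with 28 non-hydrogen atoms, the correction has a median of +4.5 kcal/mol, and four in five lie between +3.4 kcal/mol and +5.6 kcal/mol; for a step whose class is not counted, that gives: electronic reaction energy plus 4.5 kcal/mol, margin 1.1 kcal/mol. That margin comes from the classes counted, most of them cycloadditions, and holds less often outside them. In this one class 51 steps are counted: median correction +6.0 kcal/mol, four fifths of them between +5.6 kcal/mol and +6.6 kcal/mol; this step lies at the lower end of that range. On a further step of the class the estimate of the reaction energy with zero-point energy is its electronic reaction energy plus 6.0 kcal/mol, give or take 0.6 kcal/mol, that range's farthest reach from its median; such a margin covers the correction alone and says nothing of how accurate either reaction energy is. On this step, by the count of molecules alone, -59.4 kcal/mol plus 4.5 kcal/mol gives -54.9 kcal/mol, 1.1 kcal/mol from the computed -53.8 kcal/mol: inside the count's margin of 1.1 kcal/mol. The class's rule on this step: -59.4 kcal/mol plus 6.0 kcal/mol gives -53.4 kcal/mol, 0.4 kcal/mol from the computed -53.8 kcal/mol, inside the class's margin of 0.6 kcal/mol; on this step the class's rule is the closer of the two.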